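This discussion begins at the reactant end of the path, before any bond has started to change. The reaction as drawn is `C[C:9]1=[C:1](c2ccc(C#N)cc2)[O:8][C:6](=[O:7])[C:5]1=[O:3]>>C[C:9]([C:1](c1ccc(C#N)cc1)=[O:8])=[C:5]=[O:3].[C-:6]#[O+:7]`. As drawn, from left to right, this step is a loss of carbon monoxide from a furan-2,3-dione to an alpha-oxoketene.

The reactant, `C[C:9]1=[C:1](c2ccc(C#N)cc2)[O:8][C:6](=[O:7])[C:5]1=[O:3]`, is one neutral molecule with a five-membered ring of four carbon atoms and one oxygen atom. Going round that ring from the oxygen, O8 is bonded to C6, C6 to C5, C5 to C9, C9 to C1, and C1 back to O8. C6 carries O7 as a carbonyl oxygen and C5 carries O3 in the same way, so the ring holds two carbonyl groups on neighbouring carbon atoms. C9 and C1 are joined by the one carbon-carbon double bond of the ring. C9 bears a methyl group. C1 bears a phenyl ring with a cyano group at the position opposite its link to C1, and it also holds the ring oxygen O8. None of the reacting atoms carries a hydrogen.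

Two molecules stand on the right. One is carbon monoxide, `[C-:6]#[O+:7]`, made of C6 and O7 alone, and drawn with a formal negative charge on C6 and a formal positive charge on O7. The other is the alpha-oxoketene, `C[C:9]([C:1](c1ccc(C#N)cc1)=[O:8])=[C:5]=[O:3]`, an open chain. In it C9 still bears the methyl group and C1 still bears the phenyl ring with its cyano group, while C5 and O3 make up the ketene end.

Two bonds break, O8-C6 and C6-C5, and these are the two that tie C6 into the ring. No new bond forms between atoms that were apart. The other changes are changes of order along the chain. O8-C1 rises to a double bond. C9-C1 drops to a single bond. C5-C9 rises to a double bond. C6-O7 rises to a triple bond. C5-O3 is drawn as a double bond on both sides. The right side holds no five-membered ring, and the phenyl ring and the methyl group appear there as they were drawn on the left.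

At B3LYP-D3(BJ)/def2-SVP in the gas phase: electronic energies, counted from the minimum at the reactant end of the path; a bond's progress is the share made of its change in Wiberg bond order between the path's two ends. This step's barrier is 34.9 kcal/mol and its reaction energy +24.6 kcal/mol. The saddle point has O8-C6 at 2.14 Å (bond order 0.20) and C6-C5 at 2.14 Å (bond order 0.31). 72%: so far, on the mean, the two breaking bonds have come at the saddle point; over 158 steps of the class, computed alike, the median is 69%, and the middle eight tenths run from 65% to 74%: this step lies inside that span. Of these steps the half with a reaction energy of +18.8 kcal/mol or under has its saddle points at a median of 67%, the other half at 72%: in this class the bonds have come less far at the saddle points of the less uphill steps; this step is of the more uphill half. Beside two other classes computed alike, from the most downhill on, each with its median reaction energy and the median of how far the bonds have come at its saddle points: 3,848 steps of the kind a Diels-Alder reaction: -34.9 kcal/mol, 35%; 90 steps of the kind a [3,3]-sigmatropic rearrangement of an allylic imidate to an amide (the Overman type): -19.1 kcal/mol, 45%; this step's own class, 158 steps: +18.8 kcal/mol, 69%. In 78 of every 100 steps of this step's class the bond that stands in O8-C6's place is further along at the saddle point than the one in C6-C5's, in 0 the other way round; in 22 the two are level or no call can be made; in this step O8-C6 is the further along. A next step of this step's class has 5 points to allow for around the class's median: eight of ten or more of its steps keep within that; less far the less uphill that next step is. This step's reaction energy is better taken from ωB97M-V/def2-TZVP, which on the same geometries gives +16.3 kcal/mol. At ωB97M-V/def2-TZVP the median reaction energy for this step's class would be about +12 kcal/mol in place of +18.8 kcal/mol.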